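Which groups sit on the ring? The reactant `C[C:3]1=[C:2](C)[C@H:1](C2OCCO2)[C:7]1=O` holds a four-membered ring. Its atoms are C1, C2, C3 and C7. C7 carries the carbonyl oxygen and stands between C1 and C3. C1 is the one saturated carbon of that ring: it bears a hydrogen and a dioxolane ring, attached through the carbon that stands between the two dioxolane oxygens. C2 and C3 are joined by the double bond of the ring, and each of them bears a methyl group.

What does the step do to these atoms? Drawn with its labels, the step is `C[C:3]1=[C:2](C)[C@H:1](C2OCCO2)[C:7]1=O>>C[C:3](/[C:2](C)=[CH:1]/C1OCCO1)=[C:7]=O`. As drawn, from left to right, this step is an electrocyclic ring opening of a cyclobutenone to a vinylketene. One bond breaks and none forms. C7-C1 breaks. C7-C3 rises to a double bond, and C2-C1 rises to a double bond. C3-C2 drops to a single bond. On the right of the arrow, C7 has double bonds to C3 and to its oxygen. The dioxolane ring stands on C1, which keeps its one hydrogen in the open chain. The methyl groups stay on C2 and C3.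

What barrier could be estimated from the structures alone? The forecaster reasoned that the developing conjugation would stabilise the breaking bond all along. It also expected help from the carbonyl oxygen lone pair as the ketene forms. The forecaster argued that the barrier should stay below those of saturated four-membered rings breaking apart. It thought the dioxolane oxygens might lower the barrier slightly through their lone pairs, but that premise is mistaken: a saturated carbon separates them from C1 and blocks conjugation.

Where should the transition state lie? The forecaster expected the breaking bond to be still largely intact there, with the other bonds only partly reorganised. It also expected the reaction to be close to neutral in energy. The transition state should then lie near the middle of the path.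

What shape should the path have? The forecaster concluded that one bond breaking with no intermediate would mean a path in one stage.

Now to the calculation. Energies are given in electronic energy at B3LYP-D3(BJ)/def2-SVP in the gas phase, unless something else is named, and a barrier is counted from the minimum at the reactant end of the path. The bond orders are of Wiberg's kind, in the IAO basis.

Where do the atoms stand near the start of the stretch of interest? The bond to watch along the path is C7-C1, the one ring bond that breaks. At 3% of the stretch of the path in which the bonds change the electronic energy at B3LYP-D3(BJ)/def2-SVP in the gas phase is 13.2 kcal/mol above the minimum at the reactant end of the path, with C7-C1 at 1.65 Å (bond order 0.86).

How high is the saddle point? The calculation finds a 27.8 kcal/mol barrier in electronic energy above the minimum at the reactant end of the path at B3LYP-D3(BJ)/def2-SVP in the gas phase. Beside it stands a 30.3 kcal/mol barrier in electronic energy above the minimum at the reactant end of the path at ωB97M-V/def2-TZVP//B3LYP-D3(BJ)/def2-SVP in the gas phase. On the height of the climb, the blind forecast of 28.0 kcal/mol for the barrier in electronic energy above the minimum at the reactant end of the path at B3LYP-D3(BJ)/def2-SVP in the gas phase was 0.2 kcal/mol too high, which counts as a hit.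

Where on the path does the transition state stand? The transition state lies at 55% of the stretch of the path in which the bonds change. And what of the breaking bond? C7-C1 is half changed at 49% of that stretch. That bond is therefore further broken at the transition state than the forecaster expected. Turning to position, the blind forecast that the transition state would be central does not hold: judged by how far the bond changes have come, the transition state is late.

How many stages does the path have? The forecast that the path would run in one stage holds: the path runs in one stage.

What remains of the link between C7 and C1 beyond the saddle point? At 99% of the stretch of the path in which the bonds change the electronic energy at B3LYP-D3(BJ)/def2-SVP in the gas phase is 19.8 kcal/mol above the minimum at the reactant end of the path, with C7-C1 at 2.55 Å (bond order 0.10). The point at 99% of that stretch is not the path's end: its energy stands 9.8 kcal/mol above the minimum at the product end of the path. The calculation arrives at a 10.0 kcal/mol reaction energy in electronic energy between the minima at the two ends of the path at B3LYP-D3(BJ)/def2-SVP in the gas phase. At this level the reaction is more uphill than the forecaster's guess of close to neutral.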